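How far along its path does the saddle point of this step lie, and how does that stand among the other steps of its class?

Let us begin with the drawing, and with what sits on the reacting atoms: `C/[CH:9]=[CH:8]/[CH2:7][CH2:1]/[CH:4]=[CH:2]/C(=O)C(F)(F)F>>C[C@@H:9]([CH:8]=[CH2:7])[C@H:2](C(=O)C(F)(F)F)[CH:4]=[CH2:1]`.

Read the reactant from the left. C9 bears a methyl group and one hydrogen, and it is doubly bonded to C8. C8 bears one hydrogen and is joined to C7. C7 and C1 are two methylene groups, bonded to each other, and they carry nothing beyond their hydrogens. C1 is joined to C4, which bears one hydrogen and is doubly bonded to C2. C2 bears one hydrogen and a carbonyl group, and the carbon of that carbonyl group carries a trifluoromethyl group. The chain therefore has two carbon-carbon double bonds, parted by the two methylene groups, and both are drawn trans. One outer end, C9, has the methyl group; the other outer end, C2, has the carbonyl group with its trifluoromethyl group. None of the bonds to the methyl group, and none within the carbonyl and trifluoromethyl groups, changes in this step.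

As drawn, from left to right, this step is a Cope rearrangement.

Now take the bonds one at a time. A new bond joins the two outer ends of the chain: C9-C2 forms. The link between the two methylene groups is lost: C7-C1 breaks. The double bonds then shift: C8-C7 rises to a double bond, C1-C4 rises to a double bond, C9-C8 drops to a single bond, and C4-C2 drops to a single bond. That makes one bond formed, one broken and four that change their order. In the transition state the reacting atoms form a ring of six atoms, a boat, and the carbonyl group on C2 lies s-cis to the reacting C4-C2 double bond.

The product is an open chain again, an isomer of the reactant. C9 now bears its methyl group, one hydrogen, C2 and C8, and C8 with C7 makes up a vinyl group. C2 bears its carbonyl group, one hydrogen, C9 and C4, and C4 with C1 makes up a second vinyl group. The two carbons that carry the substituents are thus neighbours, each with four different groups on it, and the product is drawn with a defined configuration at both. C7 and C1 have become the methylene ends of the two vinyl groups.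

Energies are electronic, at B3LYP-D3(BJ)/def2-SVP in the gas phase, counted from the minimum at the reactant end of the path; how far a bond has come means the share made of its change in Wiberg bond order between the path's two ends. 36.2 kcal/mol is the barrier, +8.1 kcal/mol the reaction energy. The saddle point has C9-C2 at 2.40 Å (bond order 0.30) and C7-C1 at 2.47 Å (bond order 0.24). The 509 steps of its class, computed alike, have a median of 49% for how far the two forming and breaking bonds have come at the saddle point, and eight of ten lie between 47% and 53%; here it is 54% on the mean: this step lies at the upper edge of that span, within a point of its end. Of these steps the half with a reaction energy of -2.0 kcal/mol or under has its saddle points at a median of 48%, the other half at 50%: in this class the bonds have come less far at the saddle points of the steps with the lower reaction energies; this step is of the half with the higher reaction energies. Three classes computed alike, in the order of their median reaction energies, each with that median and with the median of how far the bonds have come at its saddle points: a 1,3-dipolar cycloaddition of an azomethine ylide to an alkene, 258 steps: -43.0 kcal/mol, 27%; a 1,3-dipolar cycloaddition of a nitrone to an alkene, 415 steps: -20.9 kcal/mol, 39%; this step's class, 509 steps: -2.0 kcal/mol, 49%. On a next step of this step's class allow for 4 points to either side of the class's median: eight of ten or more of its steps lie within that; less far the lower that next step's reaction energy. B3LYP-D3(BJ)/def2-SVP puts this step's barrier too low: on the same geometries ωB97M-V/def2-TZVP gives 45.4 kcal/mol. At ωB97M-V/def2-TZVP the median reaction energy for the 1,3-dipolar cycloaddition of an azomethine ylide to an alkene would be about -52 kcal/mol in place of -43.0 kcal/mol.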